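`CO[C@@H:7]1[C:1](=O)[CH:4]=[C:2]1c1ccccc1F`

The ring of the reactant has four members, and each carries something different. C1 is the ring carbonyl carbon. On one side of it stands C7, a saturated carbon bearing the methoxy group and one hydrogen. On the other side stands C4, which bears one hydrogen and is joined by the ring double bond to C2. C2 bears the fluorophenyl group and closes the ring back to C7. The methoxy group and the fluorophenyl group therefore sit on neighbouring ring atoms, and the carbonyl group lies next to the carbon that holds the methoxy group.

The step as drawn is `CO[C@@H:7]1[C:1](=O)[CH:4]=[C:2]1c1ccccc1F>>CO/[CH:7]=[C:2](\c1ccccc1F)[CH:4]=[C:1]=O`.

As drawn, from left to right, this step is an electrocyclic ring opening of a cyclobutenone to a vinylketene.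

Setting the two sides against each other, C1-C7 breaks, and it is the one bond lost. C1-C4 rises to a double bond, so C1 in the drawn product carries double bonds to both C4 and its oxygen. C2-C7 rises to a double bond, and C4-C2 drops to a single bond. The methoxy group stays on C7 and the fluorophenyl group stays on C2.

From these structures a forecaster would look to the electrons of the ring. The forecaster reasoned that the ring double bond and the breaking ring bond would reorganise in a single cyclic array. The forecaster concluded that the opening should be concerted, with one transition state and no intermediate. The forecaster argued that the methoxy lone pair could feed the developing pi system as C7 rehybridised. That lone pair was expected to stabilise the transition state and to be the main influence on the barrier. The fluorophenyl group was expected to extend the conjugation and help mildly. The ketene oxygen should take up part of the electron density from the breaking bond. The forecaster pictured the breaking bond and the new pi bonds as partly changed at the transition state, and it expected that transition state near the middle of the path. The forecaster concluded with a single estimate of the barrier.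

The thing to follow along the path is the length and bond order of C1-C7, the bond that is lost. What follows is electronic energy at B3LYP-D3(BJ)/def2-SVP in the gas phase wherever nothing else is named, with each barrier counted from the minimum at the reactant end of the path. The charges are IAO charges and the bond orders are of Wiberg's kind, in the IAO basis.

In the ring, the calculation finds that 4% into the stretch of the path in which the bonds change, the electronic energy at B3LYP-D3(BJ)/def2-SVP in the gas phase stands at 7.6 kcal/mol above the minimum at the reactant end of the path; C1-C7 is 1.64 Å long (bond order 0.84).

The next thing to look at is this same bond as it gives way. Where on the path does C1-C7 stand at the midpoint of its own change? C1-C7 reaches half of its change at 56% of the stretch of the path in which the bonds change. And where does the highest point of the path come? The transition state comes at 61% of that stretch. On the placing of the saddle point, the blind forecast that the transition state would be central holds: judged by how far the bond changes have come, the transition state is central.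

The computed climb to that transition state comes out as a 23.1 kcal/mol barrier in electronic energy above the minimum at the reactant end of the path at B3LYP-D3(BJ)/def2-SVP in the gas phase. Beside it stands a 27.4 kcal/mol barrier in electronic energy above the minimum at the reactant end of the path at ωB97M-V/def2-TZVP//B3LYP-D3(BJ)/def2-SVP in the gas phase. As to the height of the climb, the blind forecast of 24.0 kcal/mol for the barrier in electronic energy above the minimum at the reactant end of the path at B3LYP-D3(BJ)/def2-SVP in the gas phase came out 0.9 kcal/mol too high, which counts as a hit. The blind forecast that the path would run in one stage holds: the path runs in one stage.

Beyond the saddle point, the breaking bond is once more the thing to look at. 96% into the stretch of the path in which the bonds change, the electronic energy at B3LYP-D3(BJ)/def2-SVP in the gas phase stands at 12.9 kcal/mol above the minimum at the reactant end of the path; C1-C7 is 2.47 Å long (bond order 0.09). The point at 96% of that stretch is not the path's end: its energy stands 11.4 kcal/mol above the minimum at the product end of the path. The step has a reaction energy of 1.5 kcal/mol in electronic energy between the minima at the two ends of the path at B3LYP-D3(BJ)/def2-SVP in the gas phase.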